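`[CH2:9]=[S+:1][O-:7].CO[CH:2]=[CH2:5]`

At the saddle point of this step the reacting atoms form a ring of five, C9, S1, O7, C5 and C2, and the shape is exo. The reaction as drawn is `[CH2:9]=[S+:1][O-:7].CO[CH:2]=[CH2:5]>>CO[C@H:2]1[CH2:9][S:1][O:7][CH2:5]1`. On the left stand two small molecules. One is `[CH2:9]=[S+:1][O-:7]`, a chain of three heavy atoms: the methylene carbon C9 is doubly bonded to the sulfur S1, and S1 is singly bonded to the oxygen O7. S1 carries a formal positive charge and O7 a formal negative charge. The other is `[CH2:5]=[CH:2]OC`, methyl vinyl ether, whose double bond joins C2 and C5. On the right stands `CO[C@@H:2]1[CH2:5][O:7][S:1][CH2:9]1`, in which a saturated ring of five atoms runs from C2 to C9, on to S1, O7 and C5, and back to C2. As drawn, from left to right, this step is a 1,3-dipolar cycloaddition of a sulfine (a thiocarbonyl oxide) to an alkene.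

Reading the labels across the arrow, a chemist can account for every atom. Two new bonds appear. C9-C2 forms, joining the carbon end of the sulfine to the alkene carbon that bears the methoxy group. O7-C5 forms, joining the oxygen end of the sulfine to the bare methylene end of the alkene. C9-S1 drops to a single bond, and C2-C5 drops to a single bond. S1-O7 is drawn as a single bond on both sides of the arrow, and the product is drawn with neither formal charge.

Now for what sits on the reacting atoms. C9 carries two hydrogens, and C5 carries two hydrogens. C2 carries one hydrogen and the methoxy group, whose oxygen stands right next to C2 and is the one substituent on any of the reacting atoms. S1 and O7 bear nothing beyond their ring neighbours. In the product, sulfur and oxygen are neighbours in the ring, and C2 lies between the two methylene carbons: C9 on the sulfur side, C5 on the oxygen side. C2 is a stereocentre there, drawn as one configuration, and it still holds its methoxy group and its hydrogen.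

At B3LYP-D3(BJ)/def2-SVP in the gas phase: electronic energies, counted from the complex of the two partners; a bond's progress is the share made of its change in Wiberg bond order between the path's two ends. The step has a barrier of 23.9 kcal/mol and a reaction energy of -31.7 kcal/mol. At the saddle point C9-C2 measures 2.22 Å (bond order 0.39) and O7-C5 measures 2.08 Å (bond order 0.38). The 299 steps of its class, computed alike, have a median of 37% for how far the two forming bonds have come at the saddle point, and eight of ten lie between 33% and 39%; here it is 39% on the mean: this step lies at the upper edge of that span, within a point of its end. Up to a reaction energy of -30.6 kcal/mol, their median, these steps make up the more downhill half, with saddle points at a median of 36%; the other half at 38%: in this class the bonds have come less far at the saddle points of the more downhill steps; this step is of the more downhill half. Three classes, computed alike and ordered by their median reaction energies, each with that median and, behind it, the median of how far the bonds have come at its saddle points: a Diels-Alder reaction, 3,848 steps: -34.9 kcal/mol, 35%; this step's class, 299 steps: -30.6 kcal/mol, 37%; a 1,5-shift of an acyl group between the two oxygens of an enol ester of a 1,3-dicarbonyl compound, 73 steps: +0.3 kcal/mol, 50%. In this step's class the bonds have come within 4 points of the class's median in eight of ten or more of the steps: so much to allow for on a next step of the class; less far the more downhill that next step is. Oxidised sulfur needs a larger basis than def2-SVP. This step's barrier is better taken from ωB97M-V/def2-TZVP, which on the same geometries gives 32.2 kcal/mol. For steps of this kind ωB97M-V/def2-TZVP puts the reaction energy about 4 kcal/mol higher than B3LYP-D3(BJ)/def2-SVP does, which would make it about -28 kcal/mol for this step. At ωB97M-V/def2-TZVP the median reaction energy for this step's class would be about -27 kcal/mol in place of -30.6 kcal/mol.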